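Which bonds change when these two molecules meet, and what does the barrier of the step come to?

Let us begin with the drawing, `C/[N:6]=[N+:3](\C)[N-:4]C(=O)C(F)(F)F.C1CC1[C:8]#[CH:9]>>C[N:6]1[N:3](C)[N:4](C(=O)C(F)(F)F)[C:8](C2CC2)=[CH:9]1`, and with the groups at the atoms that react. As drawn, from left to right, this step is a 1,3-dipolar cycloaddition of an azimine to an alkyne. In `C/[N:6]=[N+:3](\C)[N-:4]C(=O)C(F)(F)F`, the chain of three nitrogens runs N6, N3, N4. N6 carries a methyl group and is drawn double-bonded to N3. N3 carries a second methyl group and the formal positive charge. N4 carries the formal negative charge and an acyl group, whose carbonyl carbon is bonded to a trifluoromethyl group. In `[CH:9]#[C:8]C1CC1`, C8 and C9 are the two carbons of the triple bond. C8 carries a cyclopropyl group, and C9 carries one hydrogen.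

Now to the bonds. Two bonds form, N6-C9 and N4-C8, and they link the two ends of the nitrogen chain to the two alkyne carbons. N6-N3 drops to a single bond. C9-C8, a triple bond in the alkyne, is drawn as a double bond in `C[N:6]1[CH:9]=[C:8](C2CC2)[N:4](C(=O)C(F)(F)F)[N:3]1C`. In that product N6, N3, N4, C8 and C9 make up one ring, and the drawing shows no formal charge on any atom of it.

Each barrier stands above the separated molecules; the geometries are those optimised in the gas phase, and a solvent model enters by single-point energies on them; every barrier here is an electronic energy at B3LYP-D3(BJ)/def2-SVP. This step's barrier is 10.9 kcal/mol in a conductor-like polarizable continuum model of acetonitrile and 10.1 kcal/mol in the SMD (solvation model based on density) continuum model of acetonitrile: a change of -0.8 kcal/mol. In the class as counted, 418 steps, the shift of the barrier has -1.0 kcal/mol as its median and -1.5 kcal/mol to -0.5 kcal/mol as the span of eight in ten; this step, itself counted, lies within that span. As for a further step of this class, take 1.0 kcal/mol off the value in the conductor-like model of acetonitrile, and the result estimates that step's barrier in the SMD model of acetonitrile, plus or minus 0.5 kcal/mol (so far does the span reach from its median); the margin tells how well the one model's barrier can stand in for the other's, nothing on either model's accuracy. Worked through for this step, 10.9 kcal/mol less 1.0 kcal/mol equals 9.9 kcal/mol; the barrier computed in the SMD model of acetonitrile is 10.1 kcal/mol, a distance of 0.2 kcal/mol, inside the margin; with nothing taken off the gap would be 0.8 kcal/mol.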